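In `c1ccc([N+:7](=[CH2:8])[O-:5])cc1.C/[CH:1]=[CH:6]/C=O>>C[C@@H:1]1[O:5][N:7](c2ccccc2)[CH2:8][C@H:6]1C=O`, N7 carries a phenyl group and a formal positive charge, the O5 beside it carries a formal negative charge, and C8 is a bare methylene end. On the other molecule, C1 bears a methyl group and C6 bears a formyl group.

Which bonds must change? Two bonds form, C8-C6 and O5-C1, and a ring of five atoms closes through O5, N7, C8, C6 and C1. C8-N7 drops to a single bond, and so does C6-C1. The formyl group ends on the ring carbon joined to C8, and the methyl group ends on the ring carbon joined to O5.

As drawn, from left to right, this step is a 1,3-dipolar cycloaddition of a nitrone to an alkene.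

What should this step cost? The forecaster mistakenly reasoned that the main orbital contact should join C8 to the carbon beta to the aldehyde, and hence that this path should pay for doing the opposite, though that contact in fact joins the beta carbon to O5, the nitrone's nucleophilic end. It expected the methyl group on C1 to add a further cost at the forming carbon-oxygen bond. The forecaster concluded that the barrier should lie somewhat above that of the orientation it took to be best.

What should the whole step give back? The forecaster reasoned that two pi bonds giving way to two sigma bonds should be strongly exothermic. It expected the new ring, the lost conjugation of the aldehyde and the weak nitrogen-oxygen bond of the product to take some of that back.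

How high is the barrier, then? Energies are given in electronic energy at ωB97M-V/def2-TZVP//B3LYP-D3(BJ)/def2-SVP in the gas phase and a barrier is counted from the separated molecules, unless something else is named. The calculation arrives at a barrier of 4.8 kcal/mol above the separated molecules, in electronic energy at ωB97M-V/def2-TZVP//B3LYP-D3(BJ)/def2-SVP in the gas phase. The blind forecast of 15.0 kcal/mol for the barrier in electronic energy above the separated molecules at ωB97M-V/def2-TZVP//B3LYP-D3(BJ)/def2-SVP in the gas phase proved 10.2 kcal/mol too high.

What happens to that number under another kind of energy? Zero-point energy comes in with a barrier of 6.5 kcal/mol above the separated molecules, in electronic energy with zero-point energy at ωB97M-V/def2-TZVP//B3LYP-D3(BJ)/def2-SVP in the gas phase. The enthalpy of activation is the difference in enthalpy between the saddle point and its starting molecules, with zero-point and thermal energy added to the electronic energy. The next entry is a barrier of 5.8 kcal/mol above the separated molecules, in enthalpy at ωB97M-V/def2-TZVP//B3LYP-D3(BJ)/def2-SVP in the gas phase. Entropy enters the count with a barrier of 19.5 kcal/mol above the separated molecules, in free energy (harmonic, 1 atm) at ωB97M-V/def2-TZVP//B3LYP-D3(BJ)/def2-SVP in the gas phase. The treatment of the low modes brings a barrier of 20.2 kcal/mol above the separated molecules, in free energy (low modes after Grimme, 1 atm) at ωB97M-V/def2-TZVP//B3LYP-D3(BJ)/def2-SVP in the gas phase. The standard state then gives a barrier of 17.6 kcal/mol above the separated molecules, in free energy (harmonic, 1 M) at ωB97M-V/def2-TZVP//B3LYP-D3(BJ)/def2-SVP in the gas phase. With both changes in place, the saddle point stands at a barrier of 18.4 kcal/mol above the separated molecules, in free energy (low modes after Grimme, 1 M) at ωB97M-V/def2-TZVP//B3LYP-D3(BJ)/def2-SVP in the gas phase.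

From where is the climb counted? The saddle point also carries a barrier of 10.0 kcal/mol above the complex of the two partners, in electronic energy at ωB97M-V/def2-TZVP//B3LYP-D3(BJ)/def2-SVP in the gas phase. The same start yields a barrier of 12.2 kcal/mol above the complex of the two partners, in free energy (low modes after Grimme, 1 M) at ωB97M-V/def2-TZVP//B3LYP-D3(BJ)/def2-SVP in the gas phase.

How far apart do the two zeros lie? Counted from the complex of the two partners the barrier in electronic energy at B3LYP-D3(BJ)/def2-SVP in the gas phase is 8.4 kcal/mol higher than counted from the separated molecules. The depth of the complex is no sharp number here: in a double-zeta basis close partners borrow each other's basis functions, and that lowers both the complex and the transition state by a few kcal/mol against the separated molecules.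

Where does the step lead? The step has a reaction energy that comes to -35.9 kcal/mol between the separate, relaxed molecules of the two sides, in electronic energy at ωB97M-V/def2-TZVP//B3LYP-D3(BJ)/def2-SVP in the gas phase. The blind forecast of -27.0 kcal/mol for the reaction energy in electronic energy between the separate, relaxed molecules of the two sides at ωB97M-V/def2-TZVP//B3LYP-D3(BJ)/def2-SVP in the gas phase proved 8.9 kcal/mol too high. The path shows a reaction energy that comes to -30.7 kcal/mol between the minima at the two ends of the path, in electronic energy at ωB97M-V/def2-TZVP//B3LYP-D3(BJ)/def2-SVP in the gas phase. The same path also shows a reaction energy that comes to -24.2 kcal/mol between the minima at the two ends of the path, in electronic energy at B3LYP-D3(BJ)/def2-SVP in the gas phase.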